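Begin at the reactant end of the path, take nothing on trust, and read the drawing atom by atom. The step as drawn is `c1ccc(/[CH:7]=[CH:8]/[CH2:5][N:4]=[N+:9]=[N-:6])nc1>>c1ccc([C@@H:7]([N:6]=[N+:9]=[N-:4])[CH:8]=[CH2:5])nc1`. As drawn, from left to right, this step is a [3,3]-sigmatropic shift of an allylic azide (Winstein rearrangement).

Start with the reactant, `[N-:6]=[N+:9]=[N:4][CH2:5]/[CH:8]=[CH:7]/c1ccccn1`. Its six-membered ring holds one nitrogen, and the ring carbon next to that nitrogen carries the side chain. Along that chain, C7 is the carbon attached to the ring, C7 is double-bonded to C8, C8 is singly bonded to C5, and C5 carries the azide group through N4. The azide group is a row of three nitrogens, N4, N9 and N6, with N9 in the middle and N6 at the open end. The formal charges are plus on N9 and minus on N6.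

Now the product, `[CH2:5]=[CH:8][C@H:7]([N:6]=[N+:9]=[N-:4])c1ccccn1`. The same ring stands on C7, and C7 carries a hydrogen, C8 and N6. C5 is a methylene end, double-bonded to C8. The row of nitrogens is attached through N6, and N4 is now the open end with the minus charge.

Check what the two drawings demand. One bond forms, N6-C7, and one breaks, N4-C5. In the carbon chain, C5-C8 rises to a double bond and C8-C7 drops to a single bond. N6-N9 and N9-N4 are drawn double on both sides.

How the atoms pass from one side to the other is for the calculation to say. The level is B3LYP-D3(BJ)/def2-SVP in the gas phase and the energies are given in electronic energy, unless something else is named; a barrier is counted from the minimum at the reactant end of the path. Throughout, by bond order is meant the Wiberg bond order in the IAO basis.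

Where on the way does the transition state lie? The transition state comes at 54% of the stretch of the path in which the bonds change. What stands at N6-C7 and at N4-C5 there? 54% into the stretch of the path in which the bonds change, the electronic energy at B3LYP-D3(BJ)/def2-SVP in the gas phase stands at 25.2 kcal/mol above the minimum at the reactant end of the path; N6-C7 is 2.13 Å long (bond order 0.34), N4-C5 is 2.24 Å long (0.28). How high is that climb? The calculation finds a barrier of 25.2 kcal/mol in electronic energy above the minimum at the reactant end of the path at B3LYP-D3(BJ)/def2-SVP in the gas phase. Beside it stands a barrier of 28.0 kcal/mol in electronic energy above the minimum at the reactant end of the path at ωB97M-V/def2-TZVP//B3LYP-D3(BJ)/def2-SVP in the gas phase.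

How far have the bond changes come at the transition state? Judged by how far the bond changes have come at the transition state, 54% on average (under 40% early, over 60% late), the transition state is central; the per cent of the stretch says where it lies on the way, which is another measure.

Do N6-C7 and N4-C5 change together, or one after the other? Along the path N6-C7 lags behind N4-C5. Where does each of the two reach the midpoint of its change? N4-C5 reaches half of its change at 37% of the stretch of the path in which the bonds change, and N6-C7 reaches half of its change at 64% of that stretch.

What is left of N4-C5 further on, and how strong is N6-C7 there? 98% into the stretch of the path in which the bonds change, the electronic energy at B3LYP-D3(BJ)/def2-SVP in the gas phase stands at 13.2 kcal/mol above the minimum at the reactant end of the path; N6-C7 is 1.56 Å long (bond order 0.84), N4-C5 is 2.73 Å long (0.04). The point at 98% of that stretch is not the path's end: its energy stands 6.3 kcal/mol above the minimum at the product end of the path. The calculation arrives at a 6.9 kcal/mol reaction energy in electronic energy between the minima at the two ends of the path at B3LYP-D3(BJ)/def2-SVP in the gas phase.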